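In `O=[C:1]1[CH2:5]/[C:2](=C\c2ccncc2)[O:3]1>>O=[C:1]=[O:3].C(c1ccncc1)=[C:2]=[CH2:5]` the bonds C5-C1 and O3-C2 break and no new bond forms. C5-C2 rises to a double bond, and C1-O3 rises to a double bond. The pieces part into carbon dioxide and a three-carbon chain with two cumulated double bonds.

Two members to compare: the 4-pyridyl member, `O=[C:1]1[CH2:5]/[C:2](=C\c2ccncc2)[O:3]1`, and the oxazol-2-yl member, `O=[C:1]1[CH2:5]/[C:2](=C\c2ncco2)[O:3]1`. Both have the four-membered ring as drawn. The one change is the group on the unlabelled alkene carbon attached to C2. One atom lies between the group and C2, and the group's own bond stays as drawn.

Open questions for these notes: what does swapping one group for the other do to the barrier? Does the swap touch O3-C2, the bond nearest the group, or C5-C1, or neither? Where does each step end?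

Convention for all the energies here: barriers are counted from the reactant at its lowest located minimum; unless something else is named they are given in electronic energy, in the gas phase, at ωB97M-V/def2-TZVP//B3LYP-D3(BJ)/def2-SVP. Now the swap itself: from the oxazol-2-yl member to the 4-pyridyl member the barrier in electronic energy above the reactant at its lowest located minimum at ωB97M-V/def2-TZVP//B3LYP-D3(BJ)/def2-SVP in the gas phase goes down by 3.8 kcal/mol, from 56.7 kcal/mol to 52.9 kcal/mol.

Next, the transition state of each member, looked at on its own. For the bonds, bond orders are Wiberg bond orders in the IAO basis, at B3LYP-D3(BJ)/def2-SVP. O3-C2 is the bond to take up next, with C2 being the reacting atom closest to the group. How long is it at each transition state, and what share of its change in bond order has it made? Then the same two questions for C5-C1. The two members are about the same in the C5-C1 distance, the O3-C2 distance, the share of its change in bond order that C5-C1 has made and the share of its change in bond order that O3-C2 has made, all at the transition state.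

Now the two breaking bonds against each other, within each member: O3-C2 is further along than C5-C1 at the transition state of the 4-pyridyl member, and O3-C2 is further along than C5-C1 at the transition state of the oxazol-2-yl member. Where on the path does this saddle point stand? The transition state is late in both members.

Then the end of the step. The separated products are `O=C=O` with `C=C=Cc1ccncc1` for the 4-pyridyl member, and `O=C=O` with `C=C=Cc1ncco1` for the oxazol-2-yl member. Comparing the two ends, the reaction energy in electronic energy between the separate, relaxed molecules of the two sides at ωB97M-V/def2-TZVP//B3LYP-D3(BJ)/def2-SVP in the gas phase for the oxazol-2-yl member, 3.5 kcal/mol, is higher than that for the 4-pyridyl member, 0.2 kcal/mol.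

One more look at the pair of barriers, to read beside the swap above: the barrier in electronic energy above the reactant at its lowest located minimum at B3LYP-D3(BJ)/def2-SVP in the gas phase for the oxazol-2-yl member, 53.3 kcal/mol, is higher than that for the 4-pyridyl member, 49.8 kcal/mol.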